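The first thought on seeing `CN(C)[CH2:3][CH2:1][Se@@:2](C)=[O:4]>>CN(C)[CH:3]=[CH2:1].C[Se:2][OH:4]` would be of a transfer inside one molecule: the oxygen on selenium should reach over to the hydrogen on C3 while the bond between C1 and selenium breaks. The step drawn here, read from left to right, is a selenoxide syn elimination.

The drawing fixes the atoms. C3 carries a dimethylamino group and the hydrogen H3, and it is joined to C1, a methylene carbon that bears the selenium. Se2 holds a methyl group and the doubly bonded O4. On the right stand `[CH2:1]=[CH:3]N(C)C` and `C[Se:2][OH:4]`. H3-O4 forms, H3-C3 breaks and C1-Se2 breaks, while C3-C1 rises to a double bond and Se2-O4 drops to a single bond.

The forecaster reasoned that an intramolecular step of this form would need less than an intermolecular acid-base step or a simple bond homolysis. It thought the substituent on C3 would matter. The forecaster argued that the nitrogen lone pair could donate into the developing double bond between C3 and C1. It expected that same lone pair to stabilize partial positive character on C3 as the hydrogen left. The forecaster reasoned that conjugation with the lone pair would lower the energy of the product, and that the transition state would share in this. The forecaster concluded that the barrier should fall below that of a plain alkyl analogue.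

For the geometry, the forecaster pictured the hydrogen between C3 and O4 with both partial bonds stretched. It expected H3-C3 to be lengthened appreciably. It expected H3-O4 to be still long because the oxygen would have to reach across. The forecaster assumed that the nitrogen would push the hydrogen transfer forward, and that C1-Se2 would be stretched only in part. The forecaster concluded that nearly equal partial bonds to hydrogen, set against a partial cleavage at selenium, would give a central transition state.

The structure at the top of the path has a single imaginary frequency of 922i cm-1. What do the two bonds to hydrogen look like there? On the carbon side, the optimised structures have H3-C3 measuring 1.11 Å at the reactant end of the path and H3-C3 measuring 1.29 Å at the transition state. The forecast of 1.35 Å for H3-C3 is 0.06 Å longer than the calculated value and counts as a hit. On the oxygen side, the path supplies H3-O4 measuring 0.98 Å at the product end of the path and H3-O4 measuring 1.36 Å at the transition state. The forecast of 1.30 Å for H3-O4 is 0.06 Å shorter than the calculated value and counts as a hit. The bond to selenium spans C1-Se2 measuring 2.02 Å at the reactant end of the path and C1-Se2 measuring 2.49 Å at the transition state.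

The motion across the top of the path is the next question. Of the stretching of the three forming and breaking bonds in the imaginary mode, H3-O4 makes up 56%. Of the stretching of the three forming and breaking bonds in the imaginary mode, C1-Se2 makes up 1%.

How far has each bond come? Here by bond order is meant the Wiberg bond order in the IAO basis, by charge the IAO charge, at B3LYP-D3(BJ)/def2-SVP. The three bonds that form or break stand at a bond order of 0.35 for H3-O4 at the transition state, a bond order of 0.53 for H3-C3 and a bond order of 0.45 for C1-Se2. The link between the two carbons stands at a bond order of 1.29 for C3-C1. H3-O4 has covered 42% of the way to its product bond order. H3-C3 has covered 42% of the way to its product bond order. C1-Se2 has covered 46% of the way to its product bond order. The three forming and breaking bonds have made 43% of their change in bond order on average. The blind forecast that the transition state would be central holds: this is a central transition state. At the transition state, H3-O4, H3-C3 and C1-Se2 are about equally far along. Along the path the bonds change in one stage.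

Two atoms of the reacting centre deserve a look for charge. The selenium appears as Se2 with a charge of 1.07 e at the reactant end of the path and Se2 with a charge of 0.71 e at the transition state. The oxygen appears as O4 with a charge of -0.88 e at the reactant end of the path and O4 with a charge of -0.73 e at the transition state.

What remains is the height of the climb and the balance between the two sides. What follows is electronic energy with zero-point energy at ωB97M-V/def2-TZVP on geometries from B3LYP-D3(BJ)/def2-SVP in the gas phase wherever nothing else is named, with each barrier counted from the reactant at its lowest located minimum. The step as a whole carries a reaction energy in electronic energy with zero-point energy between the separate, relaxed molecules of the two sides at ωB97M-V/def2-TZVP//B3LYP-D3(BJ)/def2-SVP in the gas phase that comes to -4.7 kcal/mol. A change of surroundings is the next matter. Going from the gas phase to the SMD (solvation model based on density) continuum model of acetonitrile at B3LYP-D3(BJ)/def2-SVP, in electronic energy, raises the barrier, counted from the reactant at its lowest located minimum, by 1.3 kcal/mol. Going from the gas phase to the SMD (solvation model based on density) continuum model of toluene at B3LYP-D3(BJ)/def2-SVP, in electronic energy, moves the barrier, counted from the reactant at its lowest located minimum, by 0.9 kcal/mol, which counts as about the same. Last comes the climb itself. The barrier in electronic energy with zero-point energy above the reactant at its lowest located minimum in the gas phase, always with the saddle point and the minima on both sides as optimised at B3LYP-D3(BJ)/def2-SVP, comes to 19.1 kcal/mol at B3LYP-D3(BJ)/def2-SVP, 25.5 kcal/mol at M06-2X/6-31G(d), 26.2 kcal/mol at M06-2X/def2-TZVP, 27.1 kcal/mol at ωB97X-D/def2-TZVP and 27.4 kcal/mol at ωB97M-V/def2-TZVP. The blind forecast of 18.0 kcal/mol for the barrier in electronic energy with zero-point energy above the reactant at its lowest located minimum at ωB97M-V/def2-TZVP//B3LYP-D3(BJ)/def2-SVP in the gas phase lies 9.4 kcal/mol under the calculated value.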